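`[CH3:2][c:5]1cc(Oc2nccc3c2cco3)c[cH:10][c:3]1-[c:4]1[c:6]([CH3:1])nc(c[cH:9]1)OC`

The molecule is built from a benzene ring and a pyridine ring joined directly by the single bond C3-C4. The pyridine ring carries a methoxy group on a carbon next to its ring nitrogen. The benzene ring carries an ether oxygen on the carbon opposite C3, and that oxygen leads to a second pyridine ring, fused to a furan ring and attached at the carbon beside its nitrogen. The drawing holds the labels used throughout: `[CH3:2][c:5]1cc(Oc2nccc3c2cco3)c[cH:10][c:3]1-[c:4]1[c:6]([CH3:1])nc(c[cH:9]1)OC` The moving part is the bond C3-C4. No bond forms or breaks: this is the passage of two joined aromatic rings through a common plane. Next to the axis, C10 bears a hydrogen, C5 bears a methyl group, C9 bears a hydrogen and C6 bears a methyl group. Both energies and geometries rest on the neural network potential OrbMol v2.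

A forecaster looked at this drawing and reasoned from the substituents alone. It read the compound as a doubly ortho-substituted biaryl and took the rings to sit almost at right angles at the start, since conjugation across the bond gained little against the repulsion between each methyl group and the opposite ring, though some residual overlap was thought to pull them slightly short of a true right angle. It judged the specified passage the kinder of the two possible ones, because methyl never faced methyl. Instead, the methyl group on C5 was taken to meet H9 on C9 while the methyl group on C6 met H10 on C10, giving a pair of simultaneous methyl-against-hydrogen clashes. Each clash was priced after allowing for relief through bond bending, in-plane splaying and methyl rotation, the pair was added, and a little conjugation in the flat form was set against the remaining strain. The ring nitrogen beside C6 was judged to leave that methyl group unbuttressed and free to lean away. The aryl ether and the methoxy group were dismissed as too remote to change much.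

The calculation took the passage that the forecaster had singled out. In the flat form C5 lines up with C9, and C10 with C6. The passage with C5 facing C6 was not computed. How do the ring planes stand to each other along the way? At the outset the angle between the two ring planes is about 85°, at the top 0°, at the finish about 75°. On the twist at the start the forecaster named 78°, which is about 7° too narrow. The torsion angle C5-C3-C4-C6 is 180° at the top. Named after the carbons that bear them, H1 and H2 sit on the methyl groups, H10 and H9 on the rings. Where C5 passes C9, H2···H9 closes to 1.90 Å at the top. On the edge where C10 faces C6, the closest contact at the top is H10···H1 at 1.90 Å. The bond itself and the angle beside it complete the geometry. C3-C4 goes from 1.49 Å at the outset to 1.51 Å at the top and to 1.49 Å at the finish. The angle C3-C4-C6 is 121° at the outset, 126° at the top and 122° at the finish. What does the passage cost? Barriers start from the starting minimum, in gas-phase electronic energy, where nothing else is named. The turn demands a climb of 17.0 kcal/mol in electronic energy to the saddle point and carries 19.8 kcal/mol as the free energy of activation at 298 K (Grimme's treatment of low modes). The path started from a single starting conformer. For the barrier in electronic energy the guess was 15.0 kcal/mol, 2.0 kcal/mol too low. The two ends of the path remain to be compared. End minus start comes to 0.3 kcal/mol in electronic energy, and the two count as level. The free energy of the step at 298 K comes to 0.0 kcal/mol. The potential was trained to match ωB97M-V in def2-TZVPD.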